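In `[NH:4]=[CH2:6].CC(N)(O)[CH:9]([OH:8])[CH2:3]C>>C[CH2:3][CH2:6][NH2:4].CC(N)(O)[CH:9]=[O:8]`, C9 of `C[CH2:3][CH:9]([OH:8])C(C)(N)O` carries a hydrogen, a hydroxyl group made up of O8 and H8, an ethyl group bound through its methylene carbon C3, and a neighbouring carbon that bears a methyl group, an amino group and a second hydroxyl group. The other molecule, `[CH2:6]=[NH:4]`, is methanimine: C6, a methylene end, is doubly bonded to N4, and N4 carries one hydrogen. Both molecules are neutral as drawn, and all the molecules of the step are open-chain. A class means here the same pattern of bonds that form, break or change their order, between the same elements; its members are steps of two public data sets, computed anew.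

Two bonds break, both in `C[CH2:3][CH:9]([OH:8])C(C)(N)O`. C9-C3 is lost, which parts the ethyl group from C9, and O8-H8 is lost, which parts the hydroxyl hydrogen from its oxygen. Two bonds form, each to an atom of the imine. C6-C3 is a new bond from the methylene end to the ethyl group, and N4-H8 is a new bond from nitrogen to the hydrogen that O8 gives up. In the same step, C9-O8 rises to a double bond and C6-N4 drops to a single bond. The methyl group on C3 keeps its place, and the neighbouring carbon of C9 keeps its methyl, amino and hydroxyl groups. At the saddle point the reacting atoms C3, C6, N4, H8, O8 and C9 form a ring of six atoms.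

One product is propylamine, `C[CH2:3][CH2:6][NH2:4]`, in which C6 now bears the ethyl group and N4 bears two hydrogens. The other is the aldehyde `CC(N)(O)[CH:9]=[O:8]`, in which C9 now bears a hydrogen and the doubly bonded O8.

Counted from the separated molecules: electronic energies, gas phase, geometries from B3LYP-D3(BJ)/def2-SVP throughout. 67.7 kcal/mol at B3LYP/def2-SVP, 60.8 kcal/mol at B3LYP-D3(BJ)/def2-SVP: this step's barrier moves by -6.9 kcal/mol between the two. Over 130 steps of the class, computed alike, that change has a median of -6.7 kcal/mol; its middle eight tenths run from -8.1 kcal/mol to -5.5 kcal/mol: this step lies inside that span. A next step of this class computed alike: its barrier at B3LYP/def2-SVP plus the class's median, give or take 1.4 kcal/mol, is what to expect at B3LYP-D3(BJ)/def2-SVP: it held in eight of ten or more of these steps. For this step too the sum came within the allowance: 61.0 kcal/mol, 0.2 kcal/mol from its barrier at B3LYP-D3(BJ)/def2-SVP; taken as it is, the barrier at B3LYP/def2-SVP misses that at B3LYP-D3(BJ)/def2-SVP by 6.9 kcal/mol; this step is one of the 130 steps counted.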